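`C/[N+:7]([CH2-:8])=[CH:4]/c1ccccc1.FC(F)(F)[C:2]#[CH:3]`

The one thing changed between these two reactions is the group on C4: a phenyl ring in `[CH2-:8]/[N+:7](C)=[CH:4]\c1ccccc1`, a methyl group in `[CH2-:8]/[N+:7](C)=[CH:4]\C`. Everything else stays as it is. Both ylides carry the same methyl group on N7 and the same methylene end C8, and both meet the same alkyne, `[CH:3]#[C:2]C(F)(F)F`, with its trifluoromethyl group on C2. Written out for the phenyl member, the reaction is `C/[N+:7]([CH2-:8])=[CH:4]/c1ccccc1.FC(F)(F)[C:2]#[CH:3]>>C[N:7]1[CH2:8][C:2](C(F)(F)F)=[CH:3][C@@H:4]1c1ccccc1`.

The varied group sits directly on a reacting atom. C4 is one end of the ylide, and the bond C4-C3 forms there. At the other end, C8-C2 forms, and the product is a five-membered ring with N7 in it. C8 is two bonds away from the change, with N7 in between.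

That leaves a synthetic chemist with plain questions. How high is the barrier in each case? How close have the partners come at the transition state, at the end that bears the group and at the end that does not? And where does each reaction end up in energy?

To set the terms, energies are given in electronic energy at ωB97M-V/def2-TZVP//B3LYP-D3(BJ)/def2-SVP in the gas phase, unless something else is named, and a barrier is counted from the complex of the two partners. The calculation finds that from the phenyl member to the methyl member the barrier in electronic energy above the complex of the two partners at ωB97M-V/def2-TZVP//B3LYP-D3(BJ)/def2-SVP in the gas phase goes down by 1.4 kcal/mol, from 1.7 kcal/mol to 0.3 kcal/mol.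

Now to the transition states, where the reacting atoms form a ring of five atoms. The bond to ask about at the start is C4-C3, at the carbon where the swap was made. In the optimised structures, C4-C3 at the transition state of the phenyl member, 2.58 Å, is shorter than that bond at the transition state of the methyl member, 2.71 Å. Distance is one way to look at a bond, bond order is another; the bond orders are of Wiberg's kind, in the IAO basis, at B3LYP-D3(BJ)/def2-SVP. By that count, the share of its change in bond order that C4-C3 has made at the transition state of the phenyl member, 14%, is larger than that at the transition state of the methyl member, 6%.

Next comes the remote end, C8-C2. Here C8-C2 at the transition state of the methyl member, 2.66 Å, is longer than that bond at the transition state of the phenyl member, 2.50 Å, and the share of its change in bond order that C8-C2 has made at the transition state of the methyl member, 6%, is smaller than that at the transition state of the phenyl member, 15%.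

How evenly do the two new bonds come along within each member? For the phenyl case, at the transition state of the phenyl member, C8-C2 and C4-C3 are about equally far along. For the methyl case, at the transition state of the methyl member, C8-C2 and C4-C3 are about equally far along. As to the place of the saddle point on the path, the transition state is early in both members.

Where does the step end? Computed from end to end, the reaction energy in electronic energy between the minima at the two ends of the path at ωB97M-V/def2-TZVP//B3LYP-D3(BJ)/def2-SVP in the gas phase for the phenyl member, -87.1 kcal/mol, and that for the methyl member, -87.8 kcal/mol, are about the same.

Does the C4-C3 distance at the transition state go along with the barrier in these two?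

In this pair the lower barrier in electronic energy above the complex of the two partners at ωB97M-V/def2-TZVP//B3LYP-D3(BJ)/def2-SVP in the gas phase goes with the longer C4-C3 distance at the transition state.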